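`O=[N+]([O-])c1ccc(/[CH:2]=[CH:9]/[O:1][CH2:8][C:4]#[CH:3])cc1`

Which bonds change in this step, between which atoms, and what barrier does the calculation give for it?

On C2 of the reactant stands a benzene ring with a nitro group at the para position, and on its neighbour C9 stands the ether oxygen O1: `O=[N+]([O-])c1ccc(/[CH:2]=[CH:9]/[O:1][CH2:8][C:4]#[CH:3])cc1>>O=[N+]([O-])c1ccc([C@H:2]([CH:3]=[C:4]=[CH2:8])[CH:9]=[O:1])cc1`. The step drawn here, read from left to right, is a propargyl Claisen-type [3,3]-sigmatropic rearrangement to an allene.

The reactant is an ether. C2 and C9 are joined by a double bond, with the aryl group and O1 trans across it, and each of these two carbons carries one hydrogen. O1 links C9 to the methylene carbon C8. C8 is bonded to C4, and C4 is joined by a triple bond to the terminal carbon C3, which carries one hydrogen. The six atoms C2, C9, O1, C8, C4 and C3 thus make an unbranched chain, with C2 and C3 at its two ends.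

The new bond C2-C3 forms between those ends. The O1-C8 bond breaks. C9-O1 rises to a double bond, and C2-C9 drops to a single bond. C8-C4 rises to a double bond, and C4-C3 goes from a triple to a double bond. At the saddle point these reacting atoms form a ring of six atoms. No bond of the aryl group changes.

New in the product are an aldehyde group at C9 and an allene running through C3, C4 and C8, with C8 as its methylene end. C2 now bears one hydrogen, the aryl group, the aldehyde carbon C9 and the allene carbon C3. These four groups differ, and C2 is a stereocentre, drawn as one enantiomer.

Both barriers are electronic energies in the gas phase, counted from the reactant at its lowest located minimum, on geometries from B3LYP-D3(BJ)/def2-SVP. The barrier of this step: 33.4 kcal/mol at M06-2X/def2-TZVP; 31.8 kcal/mol at ωB97M-V/def2-TZVP; the move, -1.6 kcal/mol. That move has a median of -1.2 kcal/mol in its class (112 steps computed alike) and runs from -1.8 kcal/mol to -0.9 kcal/mol in eight of ten: this step lies inside that span. A next step of this class computed alike: its barrier at M06-2X/def2-TZVP plus the class's median, give or take 0.6 kcal/mol, is what to expect at ωB97M-V/def2-TZVP: it held in eight of ten or more of these steps. For this step the sum is 32.2 kcal/mol and the barrier at ωB97M-V/def2-TZVP 31.8 kcal/mol: 0.4 kcal/mol apart, within the allowance.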